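`O[C:2](O[N:1]=[CH2:6])=[O:7]`

Start with the bonds, class. Two must be made: C2-N1 forms and C6-O7 forms. Two that are drawn double have to give way: C2-O7 drops to a single bond, and C6-N1 drops to a single bond. Write the whole change out with its labels and keep it before you: `O[C:2](O[N:1]=[CH2:6])=[O:7]>>O[C@@:2]12O[N:1]1[CH2:6][O:7]2`.

What do you have at the start? In `O[C:2](O[N:1]=[CH2:6])=[O:7]` the nitrogen N1 carries a methylene end, C6, through a double bond, and it is tied through an oxygen to the carbon C2. That carbon also holds a hydroxyl group and the doubly bonded oxygen O7. What do you have at the end? In `O[C@@:2]12O[N:1]1[CH2:6][O:7]2` C2 is bonded to N1 and C6 is bonded to O7, so two rings now share the C2-N1 bond. At the saddle point the four reacting atoms, N1, C2, O7 and C6, form a ring of four atoms.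

Now the questions. How high is the climb to that saddle point? And by how much does the number move when the level of theory changes while the geometries stay as they are? The saddle point and the minima on both sides were optimised at B3LYP-D3(BJ)/def2-SVP; each other level is a single point on those geometries.

One convention before any energy: energies are given in electronic energy at B3LYP-D3(BJ)/def2-SVP in the gas phase, unless something else is named, and a barrier is counted from the minimum at the reactant end of the path.

Take the barrier and go through the levels one functional after another. The calculation finds that on the geometries optimised at B3LYP-D3(BJ)/def2-SVP, the saddle point's and those of the minima on both sides, the barrier in electronic energy above the minimum at the reactant end of the path in the gas phase comes to 57.7 kcal/mol at M06-2X/def2-TZVP, 55.2 kcal/mol at ωB97M-V/def2-TZVP and 59.6 kcal/mol at B3LYP-D3(BJ)/def2-SVP.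

What about the energy of the step itself? At the geometry's own level the calculation gives a reaction energy of 45.0 kcal/mol in electronic energy between the minima at the two ends of the path at B3LYP-D3(BJ)/def2-SVP in the gas phase. Next you get a reaction energy of 39.4 kcal/mol in electronic energy between the minima at the two ends of the path at M06-2X/def2-TZVP//B3LYP-D3(BJ)/def2-SVP in the gas phase. Then comes a reaction energy of 39.6 kcal/mol in electronic energy between the minima at the two ends of the path at ωB97M-V/def2-TZVP//B3LYP-D3(BJ)/def2-SVP in the gas phase.

Now set each single-point barrier against the one from the geometry's own level, in the same order. The calculation says that going from B3LYP-D3(BJ)/def2-SVP to M06-2X/def2-TZVP//B3LYP-D3(BJ)/def2-SVP, in electronic energy in the gas phase, lowers the barrier, counted from the minimum at the reactant end of the path, by 1.9 kcal/mol. And for the remaining functional, going from B3LYP-D3(BJ)/def2-SVP to ωB97M-V/def2-TZVP//B3LYP-D3(BJ)/def2-SVP, in electronic energy in the gas phase, lowers the barrier, counted from the minimum at the reactant end of the path, by 4.3 kcal/mol.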